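Start with what sits where in `CC(=O)[N-:2]/[N+:9](C)=[N:4]/C.C/[CH:1]=[CH:6]/CC#N>>CC(=O)[N:2]1[N:9](C)[N:4](C)[C@H:6](CC#N)[C@H:1]1C`. N2 carries the acetyl group and the formal negative charge. N9, the middle nitrogen, carries a methyl group and the formal positive charge. N4 carries the other methyl group. On the alkene, C1 bears a methyl group and C6 bears the cyanomethyl group. The step drawn here, read from left to right, is a 1,3-dipolar cycloaddition of an azimine to an alkene. Reading across the arrow, N4-C6 forms and N2-C1 forms, so the product has a five-membered ring of N2, N9, N4, C6 and C1. In that ring N4-N9 drops to a single bond and C6-C1 drops to a single bond.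

The saddle point between these two sides is exo. It and the minima on both sides were optimised at B3LYP-D3(BJ)/def2-SVP in the gas phase; every other level here is a single point on those geometries. How high is the barrier at the geometry's own level? What does each single-point level give for it? And what is the energy of the whole step at each level? Unless something else is named, an energy here is an electronic energy at B3LYP-D3(BJ)/def2-SVP in the gas phase, and a barrier is counted from the separated molecules. Keeping the structures of the saddle point and of the minima on both sides as B3LYP-D3(BJ)/def2-SVP gave them, the barrier in electronic energy above the separated molecules in the gas phase is 6.7 kcal/mol at B3LYP-D3(BJ)/def2-SVP, 7.3 kcal/mol at B3LYP-D3(BJ)/6-31G(d), 15.4 kcal/mol at M06-2X/def2-TZVP, 11.3 kcal/mol at PBE0-D3(BJ)/def2-TZVP, 14.6 kcal/mol at ωB97M-V/def2-TZVP and 12.5 kcal/mol at ωB97X-D/6-311+G(d,p).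

Now the product side of the step. The calculation gives a reaction energy in electronic energy between the separate, relaxed molecules of the two sides at B3LYP-D3(BJ)/def2-SVP in the gas phase that comes to -48.0 kcal/mol. Beside it stands a reaction energy in electronic energy between the separate, relaxed molecules of the two sides at B3LYP-D3(BJ)/6-31G(d)//B3LYP-D3(BJ)/def2-SVP in the gas phase that comes to -46.7 kcal/mol. Then comes a reaction energy in electronic energy between the separate, relaxed molecules of the two sides at M06-2X/def2-TZVP//B3LYP-D3(BJ)/def2-SVP in the gas phase that comes to -47.5 kcal/mol. The next single point brings a reaction energy in electronic energy between the separate, relaxed molecules of the two sides at PBE0-D3(BJ)/def2-TZVP//B3LYP-D3(BJ)/def2-SVP in the gas phase that comes to -47.0 kcal/mol. After that stands a reaction energy in electronic energy between the separate, relaxed molecules of the two sides at ωB97M-V/def2-TZVP//B3LYP-D3(BJ)/def2-SVP in the gas phase that comes to -49.7 kcal/mol. The set closes with a reaction energy in electronic energy between the separate, relaxed molecules of the two sides at ωB97X-D/6-311+G(d,p)//B3LYP-D3(BJ)/def2-SVP in the gas phase that comes to -50.7 kcal/mol.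

Back to the barrier. How far is each single point from the geometry's own level? The order of levels stays the same. Set against B3LYP-D3(BJ)/def2-SVP, B3LYP-D3(BJ)/6-31G(d)//B3LYP-D3(BJ)/def2-SVP moves the barrier, counted from the separated molecules, by 0.6 kcal/mol, which counts as about the same, both in electronic energy in the gas phase. Next, set against B3LYP-D3(BJ)/def2-SVP, M06-2X/def2-TZVP//B3LYP-D3(BJ)/def2-SVP raises the barrier, counted from the separated molecules, by 8.7 kcal/mol, both in electronic energy in the gas phase. Then, set against B3LYP-D3(BJ)/def2-SVP, PBE0-D3(BJ)/def2-TZVP//B3LYP-D3(BJ)/def2-SVP raises the barrier, counted from the separated molecules, by 4.6 kcal/mol, both in electronic energy in the gas phase. After that, set against B3LYP-D3(BJ)/def2-SVP, ωB97M-V/def2-TZVP//B3LYP-D3(BJ)/def2-SVP raises the barrier, counted from the separated molecules, by 7.9 kcal/mol, both in electronic energy in the gas phase. And for the remaining level, set against B3LYP-D3(BJ)/def2-SVP, ωB97X-D/6-311+G(d,p)//B3LYP-D3(BJ)/def2-SVP raises the barrier, counted from the separated molecules, by 5.8 kcal/mol, both in electronic energy in the gas phase.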